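You are looking at `CCC(=O)c1cc[c:1]([O:6]/[C:7](C(F)(F)F)=[N:8]/C)cc1>>CCC(=O)c1cc[c:1]([N:8](C)[C:7](C(F)(F)F)=[O:6])cc1`. The forecaster reasoned that C1 would have to be bonded to O6 and N8 at once, since both of those atoms sit on C7. It pictured C1 briefly pyramidalised at the saddle point, with the ring carrying negative charge.

Now read the groups off the drawing. The propanoyl group stands para to C1 on the ring, and C7 carries the trifluoromethyl group beside O6 and N8. What should those groups do to the cost? The forecaster argued that the propanoyl group would soak up the charge building in the ring as N8 adds. That should lower the barrier markedly against a plain aryl ring. The forecaster thought the trifluoromethyl group would make N8 a poorer nucleophile, and it thought the same group would weaken C1-O6 by polarising the oxygen. The forecaster still expected a geometric penalty at C1 to add to the cost.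

And the bonds at the saddle point? The forecaster expected both partial bonds to be stretched beyond their equilibrium lengths, with C1-N8 a little the longer. It concluded that the transition state would sit centrally between reactant and product.

Now you can turn to the calculation.

As drawn, from left to right, this step is a Chapman rearrangement.

For the energies that come next, barriers are counted from the reactant at its lowest located minimum; unless something else is named they are given in electronic energy, in the gas phase, at ωB97X-D/def2-TZVP//B3LYP-D3(BJ)/def2-SVP.

How high is the climb? The calculation arrives at a barrier of 41.2 kcal/mol in electronic energy above the reactant at its lowest located minimum at ωB97X-D/def2-TZVP//B3LYP-D3(BJ)/def2-SVP in the gas phase. The blind forecast of 33.0 kcal/mol for the barrier in electronic energy above the reactant at its lowest located minimum at ωB97X-D/def2-TZVP//B3LYP-D3(BJ)/def2-SVP in the gas phase lies 8.2 kcal/mol under the calculated value. For the step as a whole, you get a reaction energy in electronic energy between the separate, relaxed molecules of the two sides at ωB97X-D/def2-TZVP//B3LYP-D3(BJ)/def2-SVP in the gas phase that comes to -21.4 kcal/mol.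

What kind of path is this? The saddle point has a single imaginary frequency of 614i cm-1, and the path runs in one stage.

Where do C1-O6 and C1-N8 stand along it? Begin with C1-O6 measuring 1.38 Å at the reactant end of the path. The optimised saddle point then has C1-O6 measuring 1.73 Å at the transition state. The forecast of 1.80 Å for C1-O6 is 0.07 Å longer than the calculated value and counts as a hit. For the new bond, the same structure has C1-N8 measuring 1.86 Å. The forecast of 1.90 Å for C1-N8 is 0.04 Å longer than the calculated value and counts as a hit. The path ends with C1-N8 measuring 1.43 Å at the product end of the path.

How far have the bonds come by the saddle point? To answer that you need a convention: charges are IAO charges and bond orders are Wiberg bond orders in the IAO basis, at B3LYP-D3(BJ)/def2-SVP. The two bonds at C1 show C1-N8 with a bond order of 0.49 at the transition state and C1-O6 with a bond order of 0.55. Around C7 you find O6-C7 with a bond order of 1.30 and C7-N8 with a bond order of 1.59. Put as progress, C1-N8 has made 49% of its change in bond order, and C1-O6 has made 44% of its change in bond order. The two forming and breaking bonds have made 47% of their change in bond order on average. The step has a synchronicity of 0.95 at the transition state. The blind forecast that the transition state would be central holds: this is a central transition state.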